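`C/[CH:4]=[CH:9]\[CH2:2][O:1]O`

Groups at the reacting atoms, as drawn: a methyl group on C4, one hydrogen on C9, two hydrogens on C2 and a hydroxyl group on O1, in `C/[CH:4]=[CH:9]\[CH2:2][O:1]O>>C[C@@H:4]([O:1]O)[CH:9]=[CH2:2]`. The steps classed with this one are steps that start from one molecule, taken from two public data sets and computed anew; they share one pattern of bonds with it: a carbon-oxygen bond forms, a carbon-oxygen bond breaks, a carbon-carbon single bond becomes a double bond and a carbon-carbon double bond becomes a single bond. Membership goes by the changing bonds and by which of them share an atom, not by what else the molecule bears; the largest member has 10 non-hydrogen atoms. The reactant is a hydroperoxide on an open carbon chain: its double bond lies between C4 and C9, the methyl group and C2 stand cis across that bond, and the peroxide unit is joined to C2 through O1. The three carbons C4, C9 and C2 make up an allyl unit, with C9 in the middle and O1 on the C2 end. The C4-O1 bond forms and the C2-O1 bond breaks. C9-C4 drops to a single bond, and C2-C9 rises to a double bond. At the saddle point the reacting atoms O1, C2, C9 and C4 form a ring of four atoms. The product is new at both ends of the allyl unit: C4 now bears O1, the methyl group, a hydrogen and C9, and is a stereocentre, drawn as one enantiomer; C2 is now a methylene end, in a terminal vinyl group. Both barriers are electronic energies in the gas phase, counted from the minimum at the reactant end of the path, on geometries from B3LYP-D3(BJ)/def2-SVP. 61.9 kcal/mol at M06-2X/def2-TZVP, 57.4 kcal/mol at ωB97M-V/def2-TZVP: this step's barrier moves by -4.5 kcal/mol between the two. The 302 steps of its class computed alike show -3.6 kcal/mol in the median for that change, eight of ten between -4.7 kcal/mol and -2.9 kcal/mol: this step lies inside that span. For a next step computed alike expect the barrier at ωB97M-V/def2-TZVP within 1.1 kcal/mol of its barrier at M06-2X/def2-TZVP plus the class's median: in the class itself that held for eight of ten or more of the steps. If nothing is added, this step's barrier at M06-2X/def2-TZVP is 4.5 kcal/mol off the one at ωB97M-V/def2-TZVP; the class's median added gives a sum of 58.3 kcal/mol, 0.9 kcal/mol away: within the allowance. The 302 steps counted include this step.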